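What can you say about this barrier before anything is computed for this molecule? Start with the drawing and with nothing else. The reactant is `N[CH:5](O)[CH:4](N)[NH:1][CH3:3]`, a single open chain. C5 carries an amino group and a hydroxyl group, and it is bonded to C4. C4 bears an amino group of its own and is bonded to N1. N1 holds the methyl carbon C3, and H3 is a hydrogen on C3.

Now look at the products, `N[CH-:4][NH+:1]=[CH2:3]` and `N[CH2:5]O`. What has to happen? C5-C4 breaks, so the chain falls into two fragments. C3-H3 breaks as well, and C5-H3 forms, so the hydrogen travels from the methyl carbon to the departing carbon. The fragment that stays behind is drawn with a positive formal charge on N1, a negative one on C4, and a double bond from N1 to C3.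

You have the bonds. Where do you find numbers for them without touching this molecule? You look at reactions with the same bond changes.

What makes these reactions one class: C5-H3 forms, C5-C4 and C3-H3 break, and C4-N1 changes its bond order; one reactant molecule; the RGD1 data set, computed anew at B3LYP-D3(BJ)/def2-SVP. Nothing else is shared by rule. The numbers of the class are counted over 43 of the reactions of this class from the RGD1 data set that we have computed anew, each with a path of our own that joins its two ends.

Take the geometry of the saddle point before the energy. How long is the new bond to hydrogen in this set? The collected transition states show a median C5-H3 length of 1.47 Å at the transition states of the class, with a 90th-percentile C5-H3 length of 1.53 Å. And the carbon-carbon bond that is given up? There you find a median C5-C4 length of 2.60 Å, beside a 10th-percentile C5-C4 length of 2.18 Å.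

What do these say for our molecule? For the forming bond, the class card's estimate of 1.47 Å for C5-H3 at the transition state, made without this reaction, came out exactly right. For the carbon-carbon bond, the class card's estimate of 2.60 Å for C5-C4 at the transition state, made without this reaction, came out 0.01 Å too short. For the bond that releases the hydrogen, the class card's estimate of 1.36 Å for C3-H3 at the transition state, made without this reaction, came out 0.02 Å too long. The optimised saddle point of this reaction has C5-H3 at 1.47 Å and C5-C4 at 2.61 Å and C3-H3 at 1.34 Å at the transition state.

How far has each bond come at that point? A convention is needed here: bond orders are Wiberg bond orders in the IAO basis, at B3LYP-D3(BJ)/def2-SVP. On that scale, at the transition state, C5-H3 is less advanced than C5-C4, and at the transition state, C5-C4 is further along than C3-H3. As for its place along the path, the transition state is central.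

Now you are ready for the energies, and they need a convention too: energies are given in electronic energy at ωB97M-V/def2-TZVP//B3LYP-D3(BJ)/def2-SVP in the gas phase, unless something else is named, and a barrier is counted from the minimum at the reactant end of the path. How high do barriers in this set lie? The anchor is a median barrier of the class of 83.9 kcal/mol in electronic energy above the minimum at the reactant end of the path. Toward the bottom of the spread stands a 10th-percentile barrier of the class of 74.2 kcal/mol.

What does this give for our chain? Here the class card's estimate of 84.1 kcal/mol for the barrier in electronic energy above the minimum at the reactant end of the path at ωB97M-V/def2-TZVP//B3LYP-D3(BJ)/def2-SVP in the gas phase, made without this reaction, came out 7.1 kcal/mol too high. How good is this way of estimating over the whole set? The test yields a mean absolute error of 5.2 kcal/mol for the card's own estimate of the barrier in electronic energy (the median of the other members), each member left out in turn.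

Finally, the molecule's own numbers. From end to end, the path has a reaction energy of 48.5 kcal/mol in electronic energy between the minima at the two ends of the path at ωB97M-V/def2-TZVP//B3LYP-D3(BJ)/def2-SVP in the gas phase. For the climb to its saddle point, the calculation finds a barrier of 77.0 kcal/mol in electronic energy above the minimum at the reactant end of the path at ωB97M-V/def2-TZVP//B3LYP-D3(BJ)/def2-SVP in the gas phase.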